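Which bonds have to be made and broken between the labelled atoms of `C[Si](C)(C)[CH:8]=[N+:2]=[N-:4].COC[CH:6]=[CH2:9]>>COC[C@@H:6]1[N:4]=[N:2][C@H:8]([Si](C)(C)C)[CH2:9]1`, what is each molecule on the two sides, and what sits at the reacting atoms?

The step drawn here, read from left to right, is a 1,3-dipolar cycloaddition of a diazo compound to an alkene.

Two bonds form, C8-C9 and N4-C6, and none breaks as drawn. C8-N2 drops to a single bond, and C9-C6 drops to a single bond. The diazo compound `C[Si](C)(C)[CH:8]=[N+:2]=[N-:4]` is a chain of three atoms, C8, N2 and N4, with a formal plus charge on N2 and a formal minus charge on N4. C8 is its carbon end and carries one hydrogen and a trimethylsilyl group. The alkene `[CH2:9]=[CH:6]COC` is an allyl methyl ether: C9 is its methylene end, with two hydrogens, and C6 carries one hydrogen and a methoxymethyl group. The product `COC[C@H:6]1[CH2:9][C@@H:8]([Si](C)(C)C)[N:2]=[N:4]1` is a neutral molecule with one five-membered ring of C6, N4, N2, C8 and C9, and the two nitrogens in it are joined by a double bond. C8 and C6 are stereocentres in the product, and C9 is the ring's methylene group between them.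

The energies are electronic, in the gas phase; the geometries come from B3LYP-D3(BJ)/def2-SVP and stay the same at both levels; reaction energies are differences between the separate, relaxed molecules of the two sides. This step's reaction energy reads -29.5 kcal/mol at B3LYP-D3(BJ)/def2-SVP and -23.7 kcal/mol at B3LYP-D3(BJ)/def2-TZVP; that is a shift of +5.8 kcal/mol. Among the 719 steps counted for this class, the shift has a median of +4.7 kcal/mol, eight of ten from +3.8 kcal/mol to +6.3 kcal/mol; this step, one of those counted, lies inside that span. For a further step in this class, the reaction energy at B3LYP-D3(BJ)/def2-TZVP is estimated as the one at B3LYP-D3(BJ)/def2-SVP plus 4.7 kcal/mol, usually to within 1.6 kcal/mol, as far as that span reaches from the median; it is the shift's spread that the margin measures: how near either level comes to the true value is another matter. Worked on this step, -29.5 kcal/mol plus 4.7 kcal/mol makes -24.8 kcal/mol; the value computed at B3LYP-D3(BJ)/def2-TZVP is -23.7 kcal/mol; the difference, 1.1 kcal/mol, is inside the margin.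

How often such an estimate holds was counted on some computed cases of the class; for further cases it may hold less often.

B3LYP-D3(BJ)/def2-TZVP puts this step's reaction energy too high: on the same geometries ωB97M-V/def2-TZVP gives -32.7 kcal/mol.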